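Notes to self on the cyano shift in `[CH:4]#[C:6][C@H:2](N)[C:8]#[N:5]`. At the saddle point the reacting atoms C2, C6, C4, N5 and C8 form a ring of five atoms, and every bond that changes lies in that ring. Written with labels, the step is `N[C@H:2]([C:8]#[N:5])[C:6]#[CH:4]>>N[CH:2]=[C:6]=[CH:4][N+:5]#[C-:8]`.

Reading the reactant as drawn: C2 carries the amino group, the cyano group through C8, and the ethynyl group through C6. N5 is the outer end of the cyano group and C4 is the outer end of the alkyne. In the product `[C-:8]#[N+:5][CH:4]=[C:6]=[CH:2]N` the nitrogen N5 is bonded to C4, and C8 is a terminal carbon with a formal negative charge next to a formally positive N5. So C4-N5 forms and C2-C8 breaks. Along the carbon chain, C2-C6 rises to a double bond, and the triple bond C6-C4 is a double bond in the product, which leaves C6 as the middle carbon of an allene. The group leaves C2 by its carbon and arrives at C4 by its nitrogen, all in one step.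

Questions to keep open. How high is the barrier for this step? What does the number become when the energy is taken at another level on structures that are left untouched? What is the share of the dispersion term?

Convention for everything below: barriers are counted from the minimum at the reactant end of the path; unless something else is named they are given in electronic energy, in the gas phase, at B3LYP-D3(BJ)/def2-SVP.

For the step itself, with the saddle point and the minima on both sides kept as optimised at B3LYP-D3(BJ)/def2-SVP, the barrier in electronic energy above the minimum at the reactant end of the path in the gas phase comes to 63.8 kcal/mol at B3LYP-D3(BJ)/def2-SVP, 64.8 kcal/mol at B3LYP/def2-SVP and 66.8 kcal/mol at M06-2X/def2-TZVP. On the dispersion question, at B3LYP-D3(BJ)/def2-SVP, in electronic energy, the D3(BJ) dispersion term lowers the barrier, counted from the minimum at the reactant end of the path, by 1.1 kcal/mol. Turning to the remaining level, set against B3LYP-D3(BJ)/def2-SVP, M06-2X/def2-TZVP//B3LYP-D3(BJ)/def2-SVP raises the barrier, counted from the minimum at the reactant end of the path, by 3.1 kcal/mol, both in electronic energy in the gas phase.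

Now the two ends of the path. The geometry's own level yields a reaction energy of 4.0 kcal/mol in electronic energy between the minima at the two ends of the path at B3LYP-D3(BJ)/def2-SVP in the gas phase. Leaving the dispersion term out, I get a reaction energy of 3.5 kcal/mol in electronic energy between the minima at the two ends of the path at B3LYP/def2-SVP//B3LYP-D3(BJ)/def2-SVP in the gas phase. The other single point has a reaction energy of 9.6 kcal/mol in electronic energy between the minima at the two ends of the path at M06-2X/def2-TZVP//B3LYP-D3(BJ)/def2-SVP in the gas phase.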